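The ring in which the bonds change holds six atoms, and the reaction as drawn carries them by their labels: `C/[CH:7]=[CH:6]/[CH:2]=[CH2:8].Fc1cccc(C[CH:5]=[O:3])c1>>C[C@@H:7]1[CH:6]=[CH:2][CH2:8][O:3][C@@H:5]1Cc1cccc(F)c1`. The step drawn here, read from left to right, is a hetero-Diels-Alder reaction of a diene with a heterodienophile. Going round the ring, C7, C6, C2 and C8 belong to the diene, with the methyl group on C7 and the methylene end at C8. C5 and O3 are the carbon and oxygen of the aldehyde, and C5 also carries the fluorobenzyl group. The transition state of this path is endo. Two new bonds are needed: C7-C5 forms and C8-O3 forms. C5-O3 drops to a single bond, as do C7-C6 and C2-C8, while C6-C2 rises to a double bond.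

How high is the climb to this saddle point, from which starting point is it counted, and how far does the height depend on the method and the surroundings? To put a number on it, unless the sentence names something else, read every energy as electronic energy at ωB97M-V/def2-TZVP on geometries from B3LYP-D3(BJ)/def2-SVP in the gas phase and every barrier as measured from the separated molecules. For the climb from the two free molecules, the calculation gives a 24.4 kcal/mol barrier at ωB97M-V/def2-TZVP//B3LYP-D3(BJ)/def2-SVP in the gas phase, in electronic energy, above the separated molecules.

The two partners also form a complex at the reactant end of the path, and that minimum is a starting point of its own. Counted from there, the same saddle point has a 26.5 kcal/mol barrier at ωB97M-V/def2-TZVP//B3LYP-D3(BJ)/def2-SVP in the gas phase, in electronic energy, above the complex of the two partners. How far apart do the two zeros lie at the level of the geometries themselves? Counted from the complex of the two partners the barrier in electronic energy at B3LYP-D3(BJ)/def2-SVP in the gas phase is 4.3 kcal/mol higher than counted from the separated molecules. One caution: in a basis of this size each partner borrows the other's basis functions once the two are close, which lowers the complex and the transition state by a few kcal/mol against the separated molecules (basis-set superposition).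

Now keep the structures and change only the method used for the energy. What happens to the barrier then? One set of structures, the saddle point and the minima on both sides as optimised at B3LYP-D3(BJ)/def2-SVP, gives a barrier in electronic energy above the separated molecules in the gas phase of 17.7 kcal/mol at B3LYP-D3(BJ)/def2-SVP, 17.4 kcal/mol at B3LYP-D3(BJ)/6-31G(d), 22.8 kcal/mol at B3LYP-D3(BJ)/def2-TZVP, 20.9 kcal/mol at ωB97X-D/def2-SVP and 24.4 kcal/mol at ωB97M-V/def2-TZVP. Each alternative can be set against the level of the geometries in turn. Going from B3LYP-D3(BJ)/def2-SVP to B3LYP-D3(BJ)/6-31G(d)//B3LYP-D3(BJ)/def2-SVP, in electronic energy in the gas phase, moves the barrier, counted from the separated molecules, by 0.3 kcal/mol: the two values count as about the same. In the next comparison, going from B3LYP-D3(BJ)/def2-SVP to B3LYP-D3(BJ)/def2-TZVP//B3LYP-D3(BJ)/def2-SVP, in electronic energy in the gas phase, raises the barrier, counted from the separated molecules, by 5.1 kcal/mol. In the third, going from B3LYP-D3(BJ)/def2-SVP to ωB97X-D/def2-SVP//B3LYP-D3(BJ)/def2-SVP, in electronic energy in the gas phase, raises the barrier, counted from the separated molecules, by 3.2 kcal/mol.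

What remains is the surroundings, with a solvent around the molecules in place of empty space. For the first solvent, the barrier, counted from the separated molecules, rises by 1.2 kcal/mol on the way from the gas phase into a conductor-like polarizable continuum model of toluene, at B3LYP-D3(BJ)/def2-SVP, in electronic energy, and the barrier, counted from the separated molecules, rises by 2.2 kcal/mol on the way from the gas phase into the SMD (solvation model based on density) continuum model of toluene, at B3LYP-D3(BJ)/def2-SVP, in electronic energy. For the second solvent, the barrier, counted from the separated molecules, rises by 2.1 kcal/mol on the way from the gas phase into a conductor-like polarizable continuum model of acetonitrile, at B3LYP-D3(BJ)/def2-SVP, in electronic energy, and the barrier, counted from the separated molecules, rises by 2.6 kcal/mol on the way from the gas phase into the SMD (solvation model based on density) continuum model of acetonitrile, at B3LYP-D3(BJ)/def2-SVP, in electronic energy.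

Past the saddle point, the path ends at the product `C[C@@H]1C=CCO[C@@H]1Cc1cccc(F)c1`, whose ring has six members, one of them oxygen. The path shows a reaction energy of -16.6 kcal/mol at B3LYP-D3(BJ)/def2-SVP in the gas phase, in electronic energy, between the minima at the two ends of the path. The step has a reaction energy of -18.5 kcal/mol at ωB97M-V/def2-TZVP//B3LYP-D3(BJ)/def2-SVP in the gas phase, in electronic energy, between the minima at the two ends of the path.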